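The step `c1(cc(O)c(O)c([c:5]1)OC[CH:2]=[CH2:4])-c1c2c(oc(c1)=O)c(O)c(cc2)O>>O=c1oc2c(c(-c3cc(O)c(O)c4OC[CH:2][CH2:4][c:5]43)c1)ccc(c2O)O` requires one new bond, C4-C5, and breaks none as drawn, while C4-C2 drops to a single bond. As drawn, the step is a six-membered ring closure by an aryl radical onto an allyl group. In the reactant, C5 is an aromatic ring carbon that carries the unpaired electron and no hydrogen. One of its ring neighbours bears the ether oxygen of the allyl group; the other bears the fused bicyclic ring system with its carbonyl group. Two hydroxyl groups stand on the ring beyond the ether carbon. C4 is the terminal methylene carbon of the allyl group, and its neighbour C2 is joined to the methylene carbon next to oxygen. In the product, C4 is a methylene carbon bonded to both C5 and C2, and C2 carries the unpaired electron. The new ring runs through C5, C4, C2, the methylene carbon, the ether oxygen and the aromatic carbon bearing that oxygen.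

How far apart do C4 and C5 stand at the transition state, and how much has the double bond stretched there? The allyl double bond appears with a C4-C2 distance of 1.32 Å at the path's start. The calculation places C4-C5 measuring 2.34 Å at the transition state, beside C4-C2 at 1.34 Å at the saddle point. The two bonds appear as single bonds with C4-C5 of length 1.51 Å at the path's end and C4-C2 measuring 1.48 Å at the product end.

What is the barrier, and where does the step finish in energy? For these energies, gas-phase electronic energy is meant, counted from the reactant-side minimum. The energies and coordinates come from OrbMol v2, which is a neural network potential. The ring closure has a 5.2 kcal/mol barrier. For the step as a whole, the calculation returns a reaction energy that comes to -40.5 kcal/mol between the minima at either end. A single initial conformer stands behind the barrier. The potential approximates ωB97M-V/def2-TZVPD.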